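`CCC(=O)[C:3]1=[CH:8][CH:9]=[CH:2][C@@H:4]1[SiH3:5]`

Notes to self, reading the drawing. C4 is the saturated ring carbon: it carries the silyl group, through Si5, and one hydrogen. Its two ring neighbours differ. C3 carries the propanoyl group, a ketone carbonyl with an ethyl tail, and has no hydrogen; C2 carries one hydrogen and nothing else. C8 and C9 carry one hydrogen each. The reactant is `CCC(=O)C1=CC=C[C@@H]1[SiH3]`, or with labels `CCC(=O)[C:3]1=[CH:8][CH:9]=[CH:2][C@@H:4]1[SiH3:5]`. The ring has five carbons and holds two double bonds, joined through one single bond, and the saturated carbon closes the loop. C3 and C8 share one of the double bonds, C9 and C2 the other, which puts the propanoyl group on one end of the two-double-bond unit.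

The whole change in one line: `CCC(=O)[C:3]1=[CH:8][CH:9]=[CH:2][C@@H:4]1[SiH3:5]>>CCC(=O)[C:3]1=[CH:4][C@@H:2]([SiH3:5])[CH:9]=[CH:8]1`. The silyl group moves from C4 to its neighbour C2: the new bond Si5-C2 forms and Si5-C4 breaks in the same step. Around the ring, the double bonds move. C4-C3 rises to a double bond and C9-C8 rises to a double bond, while C2-C9 drops to a single bond and C8-C3 drops to a single bond.

The product is `CCC(=O)C1=C[C@@H]([SiH3])C=C1`, with labels `CCC(=O)[C:3]1=[CH:4][C@@H:2]([SiH3:5])[CH:9]=[CH:8]1`, an isomer of the reactant. Now C2 is the saturated ring carbon, carrying the silyl group and its one hydrogen. C4, with the silyl group gone, keeps its one hydrogen. The propanoyl group stays on C3, unchanged. In the reactant the silyl-bearing carbon is bonded directly to C3; in the product C4 stands between the two. The ring again holds two double bonds joined through one single bond, with C3 now an inner carbon of that unit.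

43 reactions that we have computed ourselves make up a card of this reaction's class: each, as drawn, a [1,5]-sigmatropic shift of a silyl group around a cyclopentadiene ring, each with a path that joins its two ends; all of them are computed here along the path that moves the silyl group from the saturated ring carbon to the neighbouring ring carbon on the side away from the ring's other group, and start from a 5-(dimethylsilyl)cyclopentadiene with a group at position 1, a 5-silylcyclopentadiene with a group at position 1 or a 5-(trimethylsilyl)cyclopentadiene with a group at position 1. At ωB97M-V/def2-TZVP//B3LYP-D3(BJ)/def2-SVP in the gas phase, all energies are electronic; a barrier counts from the minimum at the reactant end of the path. On the card the middle eight tenths of the barriers run from 12.3 kcal/mol to 14.3 kcal/mol, around a median of 12.8 kcal/mol. Tried on its own members, each left out in turn, the median of the others misses the calculated barrier by 0.7 kcal/mol on the mean; 91% of these estimates lie within two kcal/mol. For this reaction the estimate, the median of the other members, is 12.8 kcal/mol. The calculation gives a barrier of 12.8 kcal/mol. Against the card's middle eight tenths this barrier lies inside the span. The estimate came out exactly right, to the tenth; the card's mean error is 0.7 kcal/mol. At the saddle point, Si5-C2: between 2.14 Å and 2.20 Å in eight of ten of the card's reactions, 2.15 Å by the card's estimate, 2.15 Å in the calculation; Si5-C4: between 2.14 Å and 2.19 Å in eight of ten of the card's reactions, 2.16 Å by the card's estimate, 2.18 Å in the calculation. As judged by how far its bonds have changed, the saddle point is central.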